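I start with the drawing, `CS[C:1](=[S:8])[O:11][C:2](C)([CH3:4])[CH2:6]c1ccco1`. C2 carries O11, two methyl groups and a methylene group. C2 bears no hydrogen of its own. The methylene group carries a furan ring. O11 is joined to C1, and C1 carries a double bond to S8 and a methylthio group. The hydrogens next to C2 therefore sit on two kinds of carbon: a methyl carbon and the methylene carbon. That is my fork.

I write the methyl hydrogen path down: `CS[C:1](=[S:8])[O:11][C@@:2](C)(Cc1ccco1)[CH3:4]>>CS[C:1]([SH:8])=[O:11].C[C:2](Cc1ccco1)=[CH2:4]`. H4-S8 forms, H4-C4 breaks and C2-O11 breaks. C4-C2 rises to a double bond. O11-C1 rises to a double bond, and C1-S8 drops to a single bond.

Now the methylene hydrogen path: `CS[C:1](=[S:8])[O:11][C:2](C)(C)[CH2:6]c1ccco1>>CS[C:1]([SH:8])=[O:11].C[C:2](C)=[CH:6]c1ccco1`. H6-S8 forms, H6-C6 breaks and C2-O11 breaks. C6-C2 and O11-C1 rise to double bonds, and C1-S8 drops to a single bond. Both paths release `CSC(=O)S`. The alkenes differ: `C=C(C)Cc1ccco1` on one path, `CC(C)=Cc1ccco1` on the other. At each transition state the reacting atoms form a ring of six atoms. The two paths part only at the hydrogen taken.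

What would one expect from the structures? The forecaster reasoned that a double bond forming at C6 would be conjugated with the furan ring. It reasoned that a carbon-hydrogen bond next to that ring should loosen easily. The forecaster argued that the conjugated alkene should be the stabler product and that this stability should carry back into the transition state. It judged that the conjugation gain should outweigh the cost of eclipsing. The forecaster expected that the methylene hydrogen path would have the lower barrier.

Unless something else is named, an energy here is an electronic energy at ωB97M-V/def2-TZVP on geometries from B3LYP-D3(BJ)/def2-SVP in the gas phase and a barrier is counted from the reactant at its lowest located minimum. The blind forecast that the methylene hydrogen path would have the lower barrier does not hold: the barrier in electronic energy above the reactant at its lowest located minimum at ωB97M-V/def2-TZVP//B3LYP-D3(BJ)/def2-SVP in the gas phase on the methyl hydrogen path, 35.7 kcal/mol, and that on the methylene hydrogen path, 36.6 kcal/mol, are about the same.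

Next I walk each path to its transition state. Charges are IAO charges and bond orders are Wiberg bond orders in the IAO basis, at B3LYP-D3(BJ)/def2-SVP.

I take the methyl hydrogen path. H4-S8 has made 27% of its change in bond order at the transition state of the methyl hydrogen path, and H4-C4 has made 33% of its change in bond order. For the travelling hydrogen and its carbon I find H4 with a charge of 0.18 e and C4 with a charge of -0.41 e. Where does C2-O11 stand on this path? At the transition state of the methyl hydrogen path, H4-S8 is less advanced than C2-O11, and C2-O11 is further along than H4-C4 at the transition state of the methyl hydrogen path.

Then the methylene hydrogen path. H6-S8 has made 34% of its change in bond order at the transition state of the methylene hydrogen path, and H6-C6 has made 39% of its change in bond order. For its hydrogen and carbon I find H6 with a charge of 0.17 e and C6 with a charge of -0.27 e. And C2-O11 here? At the transition state of the methylene hydrogen path, H6-S8 is less advanced than C2-O11, and at the transition state of the methylene hydrogen path, H6-C6 is less advanced than C2-O11.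

Now I set the two barriers side by side. The barrier in electronic energy above the reactant at its lowest located minimum at ωB97M-V/def2-TZVP//B3LYP-D3(BJ)/def2-SVP in the gas phase of the methylene hydrogen path and that of the methyl hydrogen path lie 0.9 kcal/mol apart, which counts as about the same. I commit to that reading: the methyl hydrogen path and the methylene hydrogen path lie too close to name a winner.

Where do the saddle points sit along their paths? The transition state is central in both paths. What do they share? The two paths are about the same in the share of its change in bond order that C2-O11 has made, the charge on C2, the charge on O11 and the charge on S8, all at the transition state.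

I turn to the products. The reaction energy in electronic energy between the separate, relaxed molecules of the two sides at ωB97M-V/def2-TZVP//B3LYP-D3(BJ)/def2-SVP in the gas phase on the methylene hydrogen path, 11.4 kcal/mol, is lower than that on the methyl hydrogen path, 14.3 kcal/mol.

One check remains, on the geometry method alone. The barrier in electronic energy above the reactant at its lowest located minimum at B3LYP-D3(BJ)/def2-SVP in the gas phase on the methylene hydrogen path, 30.9 kcal/mol, is higher than that on the methyl hydrogen path, 29.5 kcal/mol.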